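I begin with what the drawing gives me. The first molecule is `C[C:7]([CH3:5])=[C:4](C)/[CH:3]=[N:2]/c1ccoc1`, and the second is `COC/[N:2]=[CH:3]/[C:4](C)=[C:7](C)[CH3:5]`. N2 bears a 3-furyl ring in the first and a methoxymethyl group in the second. The rest of the two molecules is drawn alike. C3 bears one hydrogen. C4 bears a methyl group. C7 bears two methyl groups, and C5 is the carbon of one of them.

Now the step as drawn, for the 3-furyl member: `C[C:7]([CH3:5])=[C:4](C)/[CH:3]=[N:2]/c1ccoc1>>C[C:7](=[CH2:5])/[C:4](C)=[CH:3]\[NH:2]c1ccoc1`. H5 leaves C5 and lands on N2. The H5-C5 bond breaks and the H5-N2 bond forms. C5-C7 rises to a double bond, and so does C4-C3. C7-C4 drops to a single bond, and so does C3-N2. I note where the change sits. It stands directly on N2, a reacting atom that gains a bond.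

What should that do? The forecaster reasoned that the hydrogen would arrive at the nitrogen lone pair with proton-like character. A more basic nitrogen should then lower the barrier. The forecaster thought that the 3-furyl ring would share the lone pair with its pi system. That ring should also stabilize the imine reactant through conjugation. The hill to climb would then be taller. The forecaster argued that the methoxymethyl group would leave the lone pair undelocalized. The forecaster concluded that the methoxymethyl member would have the lower barrier, and it guessed a size for the gap.

Unless something else is named, an energy here is an electronic energy at ωB97M-V/def2-TZVP on geometries from B3LYP-D3(BJ)/def2-SVP in the gas phase and a barrier is counted from the reactant at its lowest located minimum. On the order of the two members, the blind forecast that the methoxymethyl member would have the lower barrier holds: the barrier in electronic energy above the reactant at its lowest located minimum at ωB97M-V/def2-TZVP//B3LYP-D3(BJ)/def2-SVP in the gas phase for the methoxymethyl member, 30.0 kcal/mol, is lower than that for the 3-furyl member, 31.5 kcal/mol. Now the gap. The blind forecast of 2.0 kcal/mol for the gap by which the methoxymethyl member would lie below the other, both barriers taken in electronic energy above the reactant at its lowest located minimum at ωB97M-V/def2-TZVP//B3LYP-D3(BJ)/def2-SVP in the gas phase, came out 0.5 kcal/mol too large, which counts as a hit.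

I still want the barrier comparison stated plainly, from one member to the other. The barrier in electronic energy above the reactant at its lowest located minimum at ωB97M-V/def2-TZVP//B3LYP-D3(BJ)/def2-SVP in the gas phase of the methoxymethyl member lies 1.5 kcal/mol below that of the 3-furyl member.

I turn to the transition states. N2 carries the change. I ask about H5-N2, then H5-C5. By bond order is meant the Wiberg bond order in the IAO basis, at B3LYP-D3(BJ)/def2-SVP. The two members are about the same in the H5-N2 distance, the H5-C5 distance, the share of its change in bond order that H5-N2 has made and the share of its change in bond order that H5-C5 has made, all at the transition state.

Next I look inside one member. At the transition state of the 3-furyl member, H5-C5 and H5-N2 are about equally far along. Where on the path do the saddle points sit? The transition state is central in both members.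

Now the far end of the step. The reaction energy in electronic energy between the reactant and the product, each at its lowest located minimum at ωB97M-V/def2-TZVP//B3LYP-D3(BJ)/def2-SVP in the gas phase for the methoxymethyl member, 2.2 kcal/mol, is lower than that for the 3-furyl member, 4.7 kcal/mol.

One check remains, at the level of the geometries. The barrier in electronic energy above the reactant at its lowest located minimum at B3LYP-D3(BJ)/def2-SVP in the gas phase for the methoxymethyl member, 26.1 kcal/mol, is lower than that for the 3-furyl member, 27.3 kcal/mol.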